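A: At the sight of `C(c1n[c:2]([O-:1])c(Cc2ccccc2)nc1C)c1ccccc1.C[CH2:3][Br:9]>>c1c(Cc2[c:2](nc(Cc3ccccc3)c(n2)C)[O:1][CH2:3]C)cccc1.[Br-:9]` the forecaster thought that O1 would attack C3 from the back and that bromide would leave along the same axis. As drawn, the step is a displacement of halide from an alkyl halide by an aryloxide.

B: How strong a nucleophile was O1 expected to be?

A: The forecaster reasoned that the charge on O1 would be spread through C2 into the ring and onto the ring nitrogens, though it was wrong to count both, as resonance reaches only the one next to C2. That spread should make O1 a weaker nucleophile, and the forecaster argued that this stabilisation would have to be given up at the transition state.

B: And the carbon under attack?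

A: C3 carries one methyl group and the bromine. The forecaster judged that this methyl branch would raise the barrier compared with a methyl halide. It expected the free energy barrier to stay close to the electronic one, because the two partners would be assembled beforehand. The forecaster guessed its figure for the barrier from these points.

B: What were the bond lengths expected to reflect?

A: The forecaster reasoned that the ether should form with a moderate release of energy. The forecaster expected bromide to limit that drive, mistaking it for a poorer carrier of charge than the delocalised anion, when bromide is in fact the more stable and less basic of the two. The forecaster concluded that the transition state should be fairly central, with C3-Br9 stretched and O1-C3 forming.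

B: Now the calculation. What stands behind its numbers?

A: The source of both energies and geometries is a neural network potential, OrbMol v2. The measure is gas-phase free energy (Grimme's treatment of low modes, 1 atm and 298 K), from the partners' complex, except where stated.

B: How high is the step?

A: This step has a barrier that comes to 15.3 kcal/mol. The blind forecast of 17.0 kcal/mol for the barrier came out 1.7 kcal/mol too high. The path started from one starting conformer.

B: What does the saddle point look like?

A: The three atoms there form an angle O1-C3-Br9 of 164° in the transition state. Wiberg bond orders and charges come from GFN2-xTB. The saddle point has O1-C3 with a bond order of 0.31 at the saddle and C3-Br9 with a bond order of 0.52. The ring side shows C2-O1 with a bond order of 1.36.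

B: Which way does charge go?

A: The substrate has given up charge at the transition state, and the bromoethane has taken up charge at the saddle point.

B: Now the bond to bromine.

A: The optimised structures have C3-Br9 measuring 1.98 Å in the path's first minimum and C3-Br9 at 2.45 Å in the transition structure. The guess of 2.35 Å for C3-Br9 ended up 0.10 Å too short.

B: And the new bond at oxygen?

A: The calculation places O1-C3 at 1.46 Å at the path's end and O1-C3 at 2.08 Å in the transition state. The guess of 2.02 Å for O1-C3 came out 0.06 Å too short. The potential imitates ωB97M-V with def2-TZVPD.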